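`C=C[C:1]#[N+:2][O-:5].C/[N:3]=[CH:9]/CC(F)F>>C=C[C:1]1=[N:2][O:5][C@H:9](CC(F)F)[N:3]1C`

`C=C[C:1]#[N+:2][O-:5].C/[N:3]=[CH:9]/CC(F)(F)F>>C=C[C:1]1=[N:2][O:5][C@@H:9](CC(F)(F)F)[N:3]1C`

Read from left to right, both reactions drawn here are of one class: each is a 1,3-dipolar cycloaddition of a nitrile oxide to an imine.

The difluoromethyl member and the trifluoromethyl member share their first partner, a nitrile oxide. Its C1 carries a vinyl group and is triply bonded to N2, and N2 is bonded to O5; N2 bears the formal positive charge and O5 the formal negative one. The two members also share the core of the second partner, an imine whose N3 carries a methyl group and is double-bonded to C9. In both reactions two bonds form, C1-N3 and O5-C9, and no bond breaks as drawn. N3-C9 drops to a single bond, and C1-N2, triple in the nitrile oxide, is drawn double in the product. The one group that is changed stands at the end of the chain on C9. C9 carries a methylene carbon, and that carbon carries the difluoromethyl group in the difluoromethyl member and the trifluoromethyl group in the trifluoromethyl member. The changed group thus lies one carbon away from C9, an atom that gains a bond. Each product is a neutral five-membered ring of C1, N2, O5, C9 and N3, with the vinyl group still on C1 and the methyl group still on N3.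

The geometries come from B3LYP-D3(BJ)/def2-SVP for both levels; the barriers are given in electronic energy, in the gas phase; two barriers that lie 1.0 kcal/mol or less apart count as too close to call; for either member a barrier is the height above the separated molecules.

The difluoromethyl member's barrier stands at 10.7 kcal/mol and the trifluoromethyl member's at 12.6 kcal/mol at B3LYP/def2-SVP: the two lie 1.9 kcal/mol apart, and the difluoromethyl member has the lower barrier.

The difluoromethyl member comes to a barrier of 2.7 kcal/mol at B3LYP-D3(BJ)/def2-SVP, the trifluoromethyl member to one of 4.6 kcal/mol; the difluoromethyl member's is the lower by 1.9 kcal/mol.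

Going from B3LYP/def2-SVP to B3LYP-D3(BJ)/def2-SVP, the barrier of the difluoromethyl member moves by -8.0 kcal/mol, that of the trifluoromethyl member by -8.0 kcal/mol: taken as the trifluoromethyl member's barrier less the difluoromethyl member's, the gap is +1.9 kcal/mol before the change and after, the same to the tenth.

Taking the counted pairs of the class together, 70 pairs of 61 reactions, by size, the median move is 7.5 kcal/mol for a barrier and 1.1 kcal/mol for a gap, and eight gaps of ten move by 1.8 kcal/mol or less; the order that is called at B3LYP/def2-SVP, in 50 pairs, stands at B3LYP-D3(BJ)/def2-SVP in 47, is turned round in none and is too close to call in 3; this pair is one of those counted.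

As for a further pair of this class, the gap at B3LYP-D3(BJ)/def2-SVP is estimated as the gap at B3LYP/def2-SVP, plus or minus 1.8 kcal/mol in eight cases of ten; a single barrier is another matter: its median move, 7.5 kcal/mol, is at least twice the gap's, 1.1 kcal/mol; what is counted is what the change of level does to a pair's gap, not the error of either level.

With 0.0 kcal/mol, the move of this pair's gap lies within the allowance of 1.8 kcal/mol; and the order stands: the lower barrier is the difluoromethyl member's at B3LYP/def2-SVP and at B3LYP-D3(BJ)/def2-SVP.

How often such an estimate holds was counted on some computed cases of the class; for further cases it may hold less often.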